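How much does the barrier of this step depend on the kind of calculation, and what do I allow for on a next step of the same class?

Let us take it slowly, and start with the groups that sit on and around the reacting atoms in `C/[N:1]=[C:6](\C)[O:3][c:5]1ccc(C=O)cc1>>C[N:1]([C:6](C)=[O:3])[c:5]1ccc(C=O)cc1`. The step drawn here, read from left to right, is a Chapman rearrangement.

Read the left side atom by atom. N1 carries a methyl group and is joined to C6 by a double bond. C6 carries a methyl group of its own and is joined by a single bond to O3. O3 links C6 to C5, and C5 is a carbon of a six-membered benzene ring. That ring bears an aldehyde group para to C5. The molecule on the left is therefore an imidate, with the nitrogen and the oxygen both attached to C6, and with a para-formylphenyl group on the oxygen.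

Now look at what has to change. The ring carbon C5 changes partners: C5-O3 breaks and C5-N1 forms, so the ring passes from oxygen to nitrogen. C6 stays bonded to both of these heteroatoms, and the change there lies in the bond orders: O3-C6 rises to a double bond and C6-N1 drops to a single bond. The aldehyde group and both methyl groups are drawn the same on the two sides.

What is new on the right is an amide. N1 now bears three carbons, namely its methyl group, C6 and the ring carbon C5, and O3 is a carbonyl oxygen bound to C6 alone.

The geometries come from B3LYP-D3(BJ)/def2-SVP; the barriers, electronic energies in the gas phase, count from the reactant at its lowest located minimum. The barrier of this step: 36.2 kcal/mol at B3LYP-D3(BJ)/def2-SVP; 36.2 kcal/mol at ωB97M-V/def2-TZVP; the move, 0.0 kcal/mol. Its class, 117 steps computed alike, has a median of +0.3 kcal/mol for that change, with eight of ten from -0.8 kcal/mol to +1.3 kcal/mol: this step lies inside that span. The class's median move, +0.3 kcal/mol, is small: what counts on a next step of this class computed alike is the allowance: the barrier at B3LYP-D3(BJ)/def2-SVP with the median added came within 1.1 kcal/mol of the barrier at ωB97M-V/def2-TZVP in eight of ten or more of these steps. On this step itself 36.2 kcal/mol with the median added gives 36.5 kcal/mol, 0.3 kcal/mol from the 36.2 kcal/mol at ωB97M-V/def2-TZVP: within that allowance; with nothing added the two barriers lie 0.0 kcal/mol apart; this step is itself among the 117 steps counted.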